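An acetyl group on an enol oxygen and a methyl group on an imine nitrogen sit at the reacting atoms of `C/[N:4]=[CH:1]/[CH:9]=[C:5](/c1ccccc1Cl)[O:3][C:7](C)=O>>C[N:4](/[CH:1]=[CH:9]\[C:5](c1ccccc1Cl)=[O:3])[C:7](C)=O`.

The step drawn here, read from left to right, is a 1,5-shift of an acyl group from oxygen to nitrogen.

The reactant holds a chain of five atoms, N4, C1, C9, C5 and O3, in which the double bonds N4-C1 and C9-C5 flank the single bond C1-C9. N4 carries the methyl group, and C1 and C9 each bear one hydrogen. C5 carries a phenyl ring with a chlorine atom on the ring carbon adjacent to the point of attachment, and it is also bonded to O3. O3 links C5 to C7, the carbonyl carbon of the acetyl group, and C7 bears a methyl group and a doubly bonded oxygen of its own. In the step, C7 passes from O3 to N4: the new bond N4-C7 forms and O3-C7 breaks. N4-C1 drops to a single bond, C1-C9 rises to a double bond, C9-C5 drops to a single bond, and C5-O3 rises to a double bond. The product has a ketone at C5, bearing the chlorinated phenyl ring. N4 is now an amide nitrogen with three carbon partners and no hydrogen, and it is attached to the alkene carbon C1.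

Every structure stays as optimised in the gas phase; a solvent model changes the energy alone; the barriers told here are electronic energies, all at B3LYP-D3(BJ)/def2-SVP; barriers are heights above the reactant at its lowest located minimum. The barrier of this step is 8.7 kcal/mol in the gas phase, 8.1 kcal/mol in a conductor-like polarizable continuum model of toluene; that makes a shift of -0.6 kcal/mol. In the class as counted, 155 steps, a median shift of -0.9 kcal/mol is found, and a span of -1.5 kcal/mol to -0.2 kcal/mol for eight of ten; this step is one of the counted; it lies within that span. Where a further step of this class comes in, the barrier in the conductor-like model of toluene is estimated as the one in the gas phase less 0.9 kcal/mol, the margin being 0.7 kcal/mol, the span's greatest distance from the median; the margin takes up the spread of the shift: how near a continuum model comes to a real solvent is another matter; the margin of this class is larger than half of its median shift (0.7 kcal/mol against 0.9 kcal/mol): in eight of ten counted steps the barrier shifts the same way, by -1.5 kcal/mol at one end and -0.2 kcal/mol at the other. Taking this step as the case, 8.7 kcal/mol less 0.9 kcal/mol is 7.8 kcal/mol; the barrier computed in the conductor-like model of toluene is 8.1 kcal/mol, so that 0.3 kcal/mol lies between the two, inside the margin; with nothing taken off the gap would be 0.6 kcal/mol.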